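The question is which bonds change, where the transition state lies and how high the barrier stands in the step `C[CH:2](C)[CH2:9][OH:8].O=[C:5]=[O:4]>>C[CH:2](C)[C:5](=O)[OH:4].[O:8]=[CH2:9]`.

C2 carries two methyl groups and one hydrogen, and it is joined to C9. C9 is a methylene carbon that bears the hydroxyl oxygen O8, and O8 carries H8. In the partner, C5 is the central carbon of carbon dioxide, doubly bonded to O4 and to a second oxygen. That second oxygen carries no label and stays doubly bonded to C5 in the drawn product. Two bonds form: C2-C5 and O4-H8. Two bonds break: C2-C9 and O8-H8. C9-O8 rises to a double bond, and C5-O4 drops to a single bond. The drawn products are therefore the acid `C[CH:2](C)[C:5](=O)[OH:4]`, in which C2 now bears C5, and formaldehyde `[CH2:9]=[O:8]`, which holds C9 and O8. The reacting atoms C2, C5, O4, H8, O8 and C9 form a ring of six atoms at the transition state.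

From the structures one would expect the difficulty to lie in the carbon-carbon bond. The forecaster argued, mistakenly, that cleaving C2-C9 would mean pushing the electron pair of a sigma bond toward C9 to build the carbonyl; that pair goes with C2, and the electrons for the carbonyl come from O8. It reasoned that C2 would have to attack C5 in the same motion. Carbon dioxide was thought to be a poor acceptor that would have to bend at the transition state. The forecaster inferred that the strong sigma bond and the unreactive acceptor would decide the height of the barrier. The forecaster reasoned that the transition state would come only with C2-C9 considerably stretched and C2-C5 still long. The forecaster concluded that the carbon-carbon breaking would run ahead of the carbon-carbon making, and it concluded that the transition state would sit late along the path. The forecaster expected one saddle and no intermediate, so the path should run in a single stage.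

Two conventions apply to everything that comes next. Barriers are counted from the complex of the two partners; unless something else is named they are given in electronic energy, in the gas phase, at B3LYP-D3(BJ)/def2-SVP. Throughout, by bond order is meant the Wiberg bond order in the IAO basis.

The first point to inspect lies on the way to the saddle point. It shows the two bonds at C2 and the two bonds to H8. 26% into the stretch of the path in which the bonds change, the electronic energy at B3LYP-D3(BJ)/def2-SVP in the gas phase stands at 62.5 kcal/mol above the complex of the two partners; C2-C5 is 2.32 Å long (bond order 0.11), O4-H8 is 1.71 Å long (0.08), C2-C9 is 2.02 Å long (0.74), O8-H8 is 0.97 Å long (0.77).

Where does the transition state lie along this stretch? The transition state comes at 60% of the stretch of the path in which the bonds change. The blind forecast that the transition state would be late does not hold: judged by how far the bond changes have come, the transition state is central.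

What barrier belongs to that saddle point? The saddle point carries a 79.8 kcal/mol barrier in electronic energy above the complex of the two partners at B3LYP-D3(BJ)/def2-SVP in the gas phase. Beside it stands an 85.9 kcal/mol barrier in electronic energy above the complex of the two partners at ωB97M-V/def2-TZVP//B3LYP-D3(BJ)/def2-SVP in the gas phase. As for the height, the blind forecast of 62.0 kcal/mol for the barrier in electronic energy above the complex of the two partners at B3LYP-D3(BJ)/def2-SVP in the gas phase lies 17.8 kcal/mol under the calculated value.

Do the bonds change one after the other? Take the two carbon-carbon bonds to begin with. C2-C9 reaches half of its change at 49% of the stretch of the path in which the bonds change. C2-C5 reaches half of its change at 59% of that stretch. The blind forecast that C2-C9 would change before C2-C5 along the path has the numbers leaning its way: they put C2-C9 ahead, though not by enough on every measure for a firm call. The two bonds to H8 come next in the comparison. Along the path C2-C9 changes before O8-H8, and along the path O4-H8 lags behind C2-C9. The blind forecast that the path would run in one stage holds: the path has a single stage.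

The last point to inspect lies behind the saddle point, and the same four bonds are the ones to read there. 98% into the stretch of the path in which the bonds change, the electronic energy at B3LYP-D3(BJ)/def2-SVP in the gas phase stands at 47.5 kcal/mol above the complex of the two partners; C2-C5 is 1.62 Å long (bond order 0.89), O4-H8 is 0.98 Å long (0.73), C2-C9 is 2.48 Å long (0.04), O8-H8 is 1.58 Å long (0.13). The point at 98% of that stretch is not the path's end: its energy stands 26.4 kcal/mol above the minimum at the product end of the path. The whole step comes with a 21.1 kcal/mol reaction energy in electronic energy between the minima at the two ends of the path at B3LYP-D3(BJ)/def2-SVP in the gas phase.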